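Start with the groups you can see at the reacting atoms in `CC[C:4]#[N+:2][CH2-:3].C1C[CH:6]=[CH:8]O1>>CC[C:4]1=[N:2][CH2:3][C@H:6]2CCO[C@@H:8]12`. The step drawn here, read from left to right, is a 1,3-dipolar cycloaddition of a nitrile ylide to an alkene. What does the ylide carry? Its chain runs from C3, a methylene end with the formal negative charge, through N2, which has the formal positive charge, to C4, which bears an ethyl group and is triply bonded to N2. And the alkene? You are looking at a dihydrofuran, a five-membered ring with one oxygen. C8 is bonded to that ring oxygen and bears one hydrogen; C6 is bonded to a ring methylene and also bears one hydrogen. Which bonds change? Two bonds form, C4-C8 and C3-C6, and C8-C6 drops to a single bond. What is new in the product? You get a new five-membered ring of C4, N2, C3, C6 and C8, fused to the oxygen ring at C6 and C8. In it N2 is neutral and doubly bonded to C4, and C3 is a neutral methylene. Electronic energies in the gas phase, barriers from the separated molecules; both levels on geometries from B3LYP-D3(BJ)/def2-SVP. This step's barrier is 11.9 kcal/mol at B3LYP/def2-SVP and 5.2 kcal/mol at B3LYP-D3(BJ)/def2-SVP: it moves by -6.7 kcal/mol. The median move among 250 steps of its class computed alike is -7.2 kcal/mol; the middle eight tenths reach from -8.7 kcal/mol to -6.1 kcal/mol: this step lies inside that span. The B3LYP-D3(BJ)/def2-SVP barrier of a next step computed alike is estimated from its B3LYP/def2-SVP barrier by adding the class's median, and 1.5 kcal/mol is the allowance: among the steps counted the allowance covered eight of ten or more. Left as they are, this step's two barriers are 6.7 kcal/mol apart; the sum with the median, 4.7 kcal/mol, is 0.5 kcal/mol off, within the allowance. This step is one of the 250 steps counted.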